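`O=[S:8]1(=O)[CH2:1][CH:4]=[CH:2][C@H:6]1F>>O=[S:8]=O.F/[CH:6]=[CH:2]\[CH:4]=[CH2:1]`

`O=[S:8]1(=O)[CH2:1][CH:4]=[CH:2][C@@H:6]1c1cccc(F)c1>>O=[S:8]=O.Fc1cccc(/[CH:6]=[CH:2]\[CH:4]=[CH2:1])c1`

The pair shown is made of two reactions of a single class: from left to right as drawn, a cheletropic loss of sulfur dioxide from a 3-sulfolene to a diene each time.

One change separates the two structures: the fluoro member has a fluorine atom on C6 where the 3-fluorophenyl member has a 3-fluorophenyl group. Everything else in the drawing I can read once for both. Left-hand side: a single molecule, a five-membered ring of S8, C1, C4, C2 and C6, with two oxygens on S8 and a double bond between C4 and C2. Right-hand side: two molecules, sulfur dioxide and an open diene with the carbon chain C1, C4, C2, C6. Gone on the right are C1-S8 and C6-S8, the two ring bonds to sulfur. C1-C4 rises to a double bond. C2-C6 rises to a double bond. C4-C2 drops to a single bond. Now the group's place. On the left it sits directly on C6, an atom whose bonds change, and C6 is also bonded to S8 there. On the right it sits on the same C6, now an end of the diene, double-bonded to C2. In the fluoro member the fluorine atom itself is bonded to C6. In the 3-fluorophenyl member a ring carbon of the group is bonded to C6, and the group's fluorine stands meta to that ring carbon, off the atoms whose bonds change.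

Neither the kind of energy nor the medium changes: each number is an electronic reaction energy in the gas phase; which member has the lower, that is the more negative, reaction energy is said only for differences above 1.0 kcal/mol; structures are not part of the comparison: reactants and products are those optimised at B3LYP-D3(BJ)/def2-SVP for both levels; one definition serves both members: right-hand side less left-hand side, taken between the separate, relaxed molecules of the two sides.

The fluoro member has a reaction energy of -0.7 kcal/mol at B3LYP-D3(BJ)/def2-SVP, the 3-fluorophenyl member one of 6.3 kcal/mol; the two differ by 7.0 kcal/mol, with the fluoro member the lower.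

At B3LYP-D3(BJ)/def2-TZVP, 5.9 kcal/mol is computed as the reaction energy of the fluoro member, 10.1 kcal/mol as that of the 3-fluorophenyl member; the difference comes to 4.2 kcal/mol, and the lower value belongs to the fluoro member.

The 3-fluorophenyl member's reaction energy less the fluoro member's equals the energy of an exchange on paper, in which the 3-fluorophenyl member's reaction runs forwards and the fluoro member's backwards.

The shifts from B3LYP-D3(BJ)/def2-SVP to B3LYP-D3(BJ)/def2-TZVP are +6.6 kcal/mol (the fluoro member) and +3.8 kcal/mol (the 3-fluorophenyl member); the difference was +7.0 kcal/mol and becomes +4.2 kcal/mol: a change of 2.8 kcal/mol.

For this class the count runs over 397 pairs, which draw on 293 reactions: this change of level shifts a reaction energy by 4.3 kcal/mol and the difference within a pair by 0.5 kcal/mol, median sizes; in eight pairs out of ten the difference changes by at most 1.1 kcal/mol; of 300 pairs with a lower member at B3LYP-D3(BJ)/def2-SVP, that member is still the lower at B3LYP-D3(BJ)/def2-TZVP in 274, the other one in none, and the call is too close in 26; that count includes this pair.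

If a further pair from the class is to be judged, take the difference at B3LYP-D3(BJ)/def2-TZVP to be its value at B3LYP-D3(BJ)/def2-SVP: within 1.1 kcal/mol of that value eight times out of ten; in 274 of the 300 ranked pairs the lower member stays the same; for a single reaction energy the median shift is 4.3 kcal/mol, two times the difference's 0.5 kcal/mol or more; the accuracy of either level is not what these counts test.

The rule, applied to this pair, misses by 2.8 kcal/mol, outside the 1.1 kcal/mol allowed; the ranking is the same both times: the fluoro member lies lower at B3LYP-D3(BJ)/def2-SVP and at B3LYP-D3(BJ)/def2-TZVP.

How often such an estimate holds was counted on some computed cases of the class; for further cases it may hold less often.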